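In `FC(F)(F)c1ccc([N:9]=[N+:6]=[N-:3])cc1.O=C(C(F)(F)F)[CH:7]=[CH2:8]>>O=C(C(F)(F)F)[C@H:7]1[N:3]=[N:6][N:9](c2ccc(C(F)(F)F)cc2)[CH2:8]1` the new bonds to make are N9-C8 and N3-C7, and N9-N6 and C8-C7 each drop to a single bond. As drawn, from left to right, this step is a 1,3-dipolar cycloaddition of an azide to an alkene. Now the molecules, one at a time. The azide, `[N-:3]=[N+:6]=[N:9]c1ccc(C(F)(F)F)cc1`, is a benzene ring with two substituents para to each other: the azide chain on one side, the trifluoromethyl group on the other. Its chain runs N9, N6, N3. N9 is the atom joined to the ring, N6 is the middle atom with the formal plus charge, and N3 is the terminal atom with the formal minus charge and no other substituent. The alkene, `[CH2:8]=[CH:7]C(=O)C(F)(F)F`, is a ketone with a vinyl group on one side of the carbonyl carbon and a trifluoromethyl group on the other. C7 is the inner alkene carbon: it bears one hydrogen and the carbonyl carbon. C8 is the methylene end, with two hydrogens and nothing else.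

Now the pairing. N9, the nitrogen with the aryl ring, goes to C8, the methylene end. N3, the bare terminal nitrogen, goes to C7, the carbon with the ketone group on it. The product, `O=C([C@@H:7]1[CH2:8][N:9](c2ccc(C(F)(F)F)cc2)[N:6]=[N:3]1)C(F)(F)F`, is a five-membered ring, a triazoline, with ring atoms running N9, N6, N3, C7, C8 and no formal charges anywhere. N3-N6 is drawn double in the azide and double in the product. N9 carries the aryl ring, C8 keeps its two hydrogens, and C7 is a stereocentre as drawn, with its hydrogen, the carbonyl carbon, N3 and C8 around it. No atom leaves: everything in the two molecules is in the product. At the saddle point the reacting atoms N9, N6, N3, C7 and C8 form a ring of five atoms, and the ketone's carbonyl group is s-trans to the reacting C8-C7 double bond.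

A bond's progress is the share made of its change in Wiberg bond order from end to end of the path; the energies, electronic, in the gas phase, at B3LYP-D3(BJ)/def2-SVP, count from the complex of the two partners. 15.5 kcal/mol is the barrier, -17.2 kcal/mol the reaction energy. The saddle point in numbers: N9-C8 2.01 Å (bond order 0.42) and N3-C7 2.24 Å (bond order 0.31). At the saddle point the two forming bonds have come 37% of their way on the mean; its class, 434 steps computed alike, has a median of 35%, with eight of ten from 26% to 39%: this step lies inside that span. Cut in two at their median reaction energy, -21.0 kcal/mol, these steps part so: the more downhill half has its saddle points at a median of 34%, the other half at 37%: in this class the bonds have come less far at the saddle points of the more downhill steps; this step is of the less downhill half. Three classes, computed alike and ordered by their median reaction energies, each with that median and, behind it, the median of how far the bonds have come at its saddle points: 196 steps of the kind a retro-Diels-Alder loss of dinitrogen from the bicyclic adduct of an azine and an alkene: -35.2 kcal/mol, 39%; this step's own class, 434 steps: -21.0 kcal/mol, 35%; 128 steps of the kind a loss of dihydrogen from a five-membered ring (a 1,4-elimination across the ring): +10.1 kcal/mol, 47%. Within 9 points of the median of this step's class: there lie eight of ten or more of its steps, and so much a next step of the class has to allow for; less far the more downhill that next step is.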